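Bonds to make and break, read off the drawing `O=[C:9]([CH:3]=[N+:8]=[N-:5])[CH2:4]COc1ccccc1>>[N:5]#[N:8].O=[C:9]=[CH:3][CH2:4]COc1ccccc1`: C4-C3 forms, C4-C9 breaks, C3-N8 breaks. As drawn, from left to right, this step is a Wolff rearrangement.

Left side, one molecule: a diazo ketone. C9 is the carbonyl carbon, bonded to its oxygen, to C3 and to C4. C3 carries one hydrogen and the diazo unit, in which N8 is the middle nitrogen, formally positive, and N5 is the end nitrogen, formally negative. C4 is a methylene carbon; from it the chain runs through a second methylene to an ether oxygen on a phenyl ring.

Right side, two molecules. One is dinitrogen, just N5 and N8, drawn with a triple bond where the left side draws a double bond, and with no formal charges. The other is a ketene. C4 passes from C9 to C3 and carries the whole chain with it, phenyl ether included. C9-C3 rises to a double bond. In the ketene, C9 has two neighbours, its oxygen and C3, each joined by a double bond, while C3 is bonded to C9, C4 and its hydrogen.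

The comparison is of electronic energies in the gas phase; each reaction energy is taken between the separate, relaxed molecules of the two sides; the geometries come from B3LYP-D3(BJ)/def2-SVP and stay the same at both levels. From B3LYP-D3(BJ)/def2-SVP to ωB97M-V/def2-TZVP this step's reaction energy goes from -21.6 kcal/mol to -34.1 kcal/mol, a shift of -12.5 kcal/mol. Over 110 counted steps of this class, the shift has a median of -11.2 kcal/mol, eight of ten from -12.1 kcal/mol to -10.9 kcal/mol; this step is among those counted and lies under that span. For a further step of this class, the class's rule gives its reaction energy at ωB97M-V/def2-TZVP as the one at B3LYP-D3(BJ)/def2-SVP less 11.2 kcal/mol, give or take 0.9 kcal/mol, that span's farthest reach from its median; what the margin covers is the shift's spread among the counted steps, not the error of either level. This step by the rule: -21.6 kcal/mol less 11.2 kcal/mol comes to -32.8 kcal/mol; the value computed at ωB97M-V/def2-TZVP is -34.1 kcal/mol; 1.3 kcal/mol apart, outside the margin.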